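`O=[c:1]1[o:9][n:8][c:4](-[c:5]2ccc(-c3cccc(F)c3)cc2)[o:3]1`

The reactant has a five-membered ring in which C1 carries an exocyclic carbonyl oxygen and is bonded to the ring oxygens O3 and O9. O9 is bonded to N8, N8 to C4, and C4 to O3, which closes the ring. C4 is the one ring atom with a carbon substituent: it bears an aryl group through C5, the ipso carbon of a benzene ring. That ring carries a second benzene ring para to C5, and the second ring has a fluorine meta to the bond joining the two rings. N8 carries no substituent outside the ring, and neither do O3 and O9. The step as drawn is `O=[c:1]1[o:9][n:8][c:4](-[c:5]2ccc(-c3cccc(F)c3)cc2)[o:3]1>>O=[C:1]=[O:9].Fc1cccc(-c2cc[c:5]([N:8]=[C:4]=[O:3])cc2)c1`.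

Two molecules stand on the right. C1 and O9 leave with the exocyclic oxygen as carbon dioxide, while N8, C4 and O3 end up as an isocyanate group. In that product C5 stands on N8. Counting across the arrow, three bonds break and one forms. C5-C4 breaks and C5-N8 forms, so the aryl group passes from carbon to the neighbouring nitrogen. N8-O9 breaks and C1-O3 breaks, which opens the ring at two places and releases the carbon dioxide unit. C4-O3 rises to a double bond, and O9-C1 rises to a double bond. All of this is drawn as a single step, with one saddle point between the reactant and the products. The arrow gives no height for that saddle point.

No structure was relaxed in a solvent: each number there rests on single points at the gas-phase geometries and is set against the gas phase; energies are electronic, at B3LYP-D3(BJ)/def2-SVP, the barrier counted from the minimum at the reactant end of the path; 0.5 kcal/mol or less counts as about the same. For the saddle point of this step the calculation finds a barrier of 42.1 kcal/mol in the gas phase. With the conductor-like model, acetonitrile lowers the barrier by 0.9 kcal/mol; toluene lowers it by 0.4 kcal/mol: the second counts as about the same as in the gas phase. With SMD, acetonitrile lowers the barrier by 1.0 kcal/mol; toluene lowers it by 0.4 kcal/mol: the second counts as about the same as in the gas phase. The conductor-like model and SMD lie within 0.5 kcal/mol of each other in the barrier, for each solvent. The charges are IAO charges. The labelled atoms are C1, O3, C4, N8 and O9 of the ring as drawn and C5 of the aryl group; at them C5-N8 forms, C5-C4, N8-O9 and C1-O3 break, and C4-O3 and O9-C1 rise to double bonds. At the transition state the labelled atoms bear 0.35 e more charge, signs aside, than at the reactant end of the path. In every 100 steps computed alike whose labelled atoms bear over 0.10 e more charge, signs aside, at the transition state, acetonitrile in the conductor-like model lowers the barrier in 62, raises it in 17 and leaves it about the same in 21: this step belongs to the 62 with the lower barrier; in SMD acetonitrile lowers this step's barrier.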